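Which bonds change in the reaction `N#CC[N:6]=[N+:4]=[N-:8].CO[C:1](C)=[CH2:7]>>CO[C@:1]1(C)[N:8]=[N:4][N:6](CC#N)[CH2:7]1`, how high is its barrier, and what margin does a further reaction of the same class call for?

The ring of atoms in which the bonds change has five members at the saddle point: N6, N4, N8, C1 and C7. As drawn, from left to right, this step is a 1,3-dipolar cycloaddition of an azide to an alkene.

The azide is `N#CC[N:6]=[N+:4]=[N-:8]`. Its three nitrogens stand in a row: N6 carries the side chain, N4 is the middle atom with a formal positive charge, and N8 is the terminal atom with a formal negative charge. The side chain on N6 is a methylene group that ends in a cyano group, and the cyano group lies outside the reacting atoms.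

The alkene is `[CH2:7]=[C:1](C)OC`. Its double bond joins C1 and C7. C1 bears a methoxy group through its oxygen and a methyl group, and it carries no hydrogen. C7 is a methylene end with two hydrogens.

Two bonds form, each between one atom of the azide and one atom of the alkene. N6-C7 forms and joins the substituted end of the azide to the methylene end of the alkene. N8-C1 forms and joins the terminal nitrogen to the carbon that bears the methoxy and methyl groups. C7-C1 drops to a single bond, and N6-N4 drops to a single bond. N4-N8 is drawn as a double bond on both sides of the arrow.

What is new in the product `CO[C@@:1]1(C)[CH2:7][N:6](CC#N)[N:4]=[N:8]1` is a ring of three nitrogens and two carbons, with no formal charge left on N4 or N8, and C1 now bears four different neighbours: the methoxy oxygen, the methyl group, N8 and C7.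

Counted from the separated molecules; in this class two molecules meet at the saddle point; all at B3LYP-D3(BJ)/def2-SVP, geometries and harmonic frequencies too, as ideal gases at 298.15 K and 1 atm each. Added here are the changes in zero-point energy and thermal enthalpy and the entropy term, which is minus the temperature times the change in entropy. This reaction's barrier: 18.5 kcal/mol in electronic energy, 31.7 kcal/mol in free energy; the correction is +13.2 kcal/mol. Two molecules become one unit at the saddle point, so free motion turns into vibration: the entropy term alone comes to +13.0 kcal/mol. Four in five of 470 counted reactions of the class show a correction from +12.9 kcal/mol to +15.1 kcal/mol, median +13.9 kcal/mol; here it lies inside that range. For a further reaction of the class: its electronic barrier plus 13.9 kcal/mol, margin 1.2 kcal/mol: enough in at least four of five counted reactions. Here: 18.5 kcal/mol plus 13.9 kcal/mol makes 32.4 kcal/mol, against 31.7 kcal/mol computed: 0.7 kcal/mol apart, inside the margin.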